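`[BH3-:8][NH3+:6].c1ccc(/[N:3]=[CH:7]/C2CC2)cc1>>[BH2:8][NH2:6].c1ccc([NH:3][CH2:7]C2CC2)cc1`

`[BH3-:8][NH3+:6].c1ccc(/[N:3]=[CH:7]/c2ccco2)cc1>>[BH2:8][NH2:6].c1ccc([NH:3][CH2:7]c2ccco2)cc1`

Each of the two reactions drawn here, read from left to right, is a transfer of two hydrogens from an amine borane to an imine.

Same in both: the cyclopropyl member and the 2-furyl member share one amine borane, drawn with a negative formal charge on B8 and a positive one on N6. B8 and N6 are bonded to each other, B8 carries H8 plus two other hydrogens, and N6 carries H6 plus two other hydrogens. They also share the imine core: N3 has a phenyl ring on it and a double bond to C7, and C7 carries one hydrogen of its own.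

Bond changes, once for both. H6-N3 forms. H8-C7 forms. H6-N6 breaks. B8-H8 breaks. C7-N3 drops to a single bond. So H6 passes from one nitrogen to another, and H8 passes from boron to carbon.

The one difference is the group on C7. The cyclopropyl member has a cyclopropyl ring there; the 2-furyl member has a furan ring, attached through the ring carbon next to the oxygen. The cyclopropyl ring is three carbons; the furan ring is four carbons and one oxygen. In both members the group sits directly on an atom that gains a bond, with a ring carbon bonded straight to C7.

Products: the boron fragment ends as neutral aminoborane, B8 still bonded to N6, with two hydrogens on each. The imine ends as a secondary amine: N3 holds the former H6 and the phenyl ring, and C7 is a methylene carbon holding the former H8 and its original hydrogen. That amine nitrogen carries a cyclopropylmethyl group in the cyclopropyl member and a furylmethyl group in the 2-furyl member.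

Electronic energy and the gas phase apply to every barrier here; for either member a barrier is the height above the separated molecules; no lower barrier is named where the two lie within 1.0 kcal/mol; the energies at both levels rest on the geometries optimised at B3LYP-D3(BJ)/def2-SVP.

The cyclopropyl member comes to a barrier of 3.5 kcal/mol at B3LYP-D3(BJ)/def2-SVP, the 2-furyl member to one of 5.8 kcal/mol; between the two lies a gap of 2.3 kcal/mol, the cyclopropyl member being the lower.

The barriers at ωB97M-V/def2-TZVP are 11.2 kcal/mol for the cyclopropyl member and 12.7 kcal/mol for the 2-furyl member: the two lie 1.5 kcal/mol apart, and the cyclopropyl member has the lower barrier.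

Between B3LYP-D3(BJ)/def2-SVP and ωB97M-V/def2-TZVP the two barriers move by +7.7 kcal/mol (the cyclopropyl member) and +6.9 kcal/mol (the 2-furyl member); taken as the 2-furyl member's barrier less the cyclopropyl member's, the gap is +2.3 kcal/mol at B3LYP-D3(BJ)/def2-SVP and +1.5 kcal/mol at ωB97M-V/def2-TZVP, a move of 0.8 kcal/mol.

Taking the counted pairs of the class together, 77 pairs of 79 reactions, the median size of a barrier's move is 7.5 kcal/mol, that of a gap's move 0.5 kcal/mol; 1.2 kcal/mol or less is the move of eight gaps in ten; among the 45 pairs with a called gap at B3LYP-D3(BJ)/def2-SVP the order is the same at ωB97M-V/def2-TZVP for 35, the other way round for none and too close to call for 10; this pair is one of those counted.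

For a further pair of this class, take the gap at B3LYP-D3(BJ)/def2-SVP as the estimate of the gap at ωB97M-V/def2-TZVP, usually to within 1.2 kcal/mol; a single barrier is another matter: its median move, 7.5 kcal/mol, is at least twice the gap's, 0.5 kcal/mol; none of these numbers says how accurate either level is.

Worked on this pair: a move of 0.8 kcal/mol, within the allowance of 1.2 kcal/mol; the order of the two holds, with the cyclopropyl member the lower at B3LYP-D3(BJ)/def2-SVP as at ωB97M-V/def2-TZVP.

How often such an estimate holds was counted on some computed cases of the class; for further cases it may hold less often.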